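Here is the step as drawn, and I commit to reading it forward: `c12c(O[C@H](C1=O)Cc1ccccc1)c1c3c(o[c:2]1[cH:10][c:9]2[O:5][C:7](C)(C)[CH:4]=[CH2:1])cc(c(O)c3)O>>C(c1ccccc1)[C@@H]1OC2=C(C1=O)[C:9]([C@H:10]([CH2:1][CH:4]=[C:7](C)C)[c:2]1oc3c(c12)cc(O)c(c3)O)=[O:5]`. The drawing shows the Claisen rearrangement of an allyl aryl ether.

The forecaster thought first of the central ring and of what disrupting it would cost. It reasoned that this cost would be smaller than for an isolated benzene ring because the ring belonged to an extended fused system. I take the next argument. The forecaster reasoned that the two methyl groups made C7 a tertiary centre. It expected this to weaken C7-O5 and to stabilise a partial positive charge on C7. The forecaster judged that the acyl carbonyl beside C9 would make the aryloxy fragment a better leaving group. It expected the methyl groups to cost something as the allyl end approached the ring. The forecaster concluded that the lowering features would outweigh that cost.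

Then the partial bonds. The forecaster expected both of them to be stretched. It reasoned that the tertiary carbon and the stabilised aryloxy fragment would push bond breaking forward. It expected the forming C1-C10 to be the longer partial bond and C7-O5 the shorter one.

Now I read the structures for myself. In the reactant O5 joins C7 to the ring carbon C9. C7 bears two methyl groups and a vinyl group, with C4 bonded to C7 and C1 as the terminal methylene. C10 is the ring carbon beside C9, and it carries a hydrogen. Two bonds change outright: C1-C10 forms and C7-O5 breaks. In the product C4-C7 is a double bond, C1-C4 is a single bond, and O5-C9 is a carbonyl double bond.

I am ready for the energy. Behind geometries and energies stands a neural network potential named OrbMol v2. For everything below, numbers mean gas-phase electronic energy, measured from the starting minimum.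

I write down a 29.9 kcal/mol barrier for this step. The blind guess of 29.0 kcal/mol for the barrier was 0.9 kcal/mol too low. Between the two sides I note a reaction energy that comes to -0.4 kcal/mol from start to end of the path. The path began from a single initial conformer.

Next I want the bonding at the transition state. The Wiberg bond orders stem from GFN2-xTB. The two bonds that form and break show a bond order of 0.28 for C1-C10 in the transition structure and a bond order of 0.24 for C7-O5. The allyl part and the oxygen show a bond order of 1.53 for C1-C4, a bond order of 1.38 for C4-C7 and a bond order of 1.49 for O5-C9. In the ring I find a bond order of 1.19 for C9-C10 and a bond order of 1.27 for C10-C2.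

Now the distances, one bond at a time. The product has C1-C10 at 1.56 Å at the product end. The saddle point has a C1-C10 separation of 2.27 Å in the transition state. The guess of 2.45 Å for C1-C10 was 0.18 Å too long.

I turn to the other bond. The reactant has C7-O5 of length 1.46 Å at the start of the path. The saddle point has C7-O5 at 2.15 Å at the saddle point. The forecast of 2.35 Å for C7-O5 ended up 0.20 Å too long. The potential was trained to match ωB97M-V/def2-TZVPD. The energy of the saddle point was lowered by three tenths of a kcal/mol, to agree with DFT on related steps.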